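Start with what hangs on the reacting atoms in `C[C:7]1=[CH:3][C:9]1(C)[C:6](C)(N)[NH2:4]>>[H]/[N:4]=[C:6](/C)N.C[C:7]1=[C:9](C)[CH2:3]1`: C6 carries a methyl group, an amino group and N4, itself a second amino group, and it is tied to the ring carbon C9, which bears a methyl group of its own. The steps of one class all share one pattern of changing bonds between the same elements; in this step a carbon-hydrogen bond forms, a carbon-carbon bond breaks, a hydrogen-nitrogen bond breaks, a carbon-carbon single bond becomes a double bond, a carbon-nitrogen single bond becomes a double bond and a carbon-carbon double bond becomes a single bond; the members are steps that start from one molecule, taken from two public data sets and computed anew. In the steps of one class the same bonds change and the same ones share an atom; the members have at most 10 non-hydrogen atoms. The starting material `C[C:7]1=[CH:3][C:9]1(C)[C:6](C)(N)[NH2:4]` is a cyclopropene with a three-membered ring of C3, C7 and C9. C3 and C7 are its two alkene carbons: C7 bears a methyl group and C3 bears one hydrogen, while C9 is the saturated ring carbon. H4 is one of the two hydrogens on N4. That hydrogen ends up on the ring: H4-N4 breaks and C3-H4 forms. C9-C6 breaks, which parts the side chain from the ring. C6-N4 rises to a double bond. In the ring, C7-C9 rises to a double bond and C3-C7 drops to a single bond. The side chain comes away as the amidine `[H]/[N:4]=[C:6](/C)N`, with one hydrogen left on N4. The other product, `C[C:7]1=[C:9](C)[CH2:3]1`, is a dimethylcyclopropene with its two methyl groups on the alkene carbons and a methylene carbon at C3. On geometries from B3LYP-D3(BJ)/def2-SVP throughout: electronic energies in the gas phase, with barriers from the minimum at the reactant end of the path. +0.5 kcal/mol: by so much this step's barrier moves from B3LYP/def2-SVP, 45.0 kcal/mol, to B3LYP-D3(BJ)/def2-SVP, 45.5 kcal/mol. Eight of ten of the 62 steps of its class computed alike show a move between -1.5 kcal/mol and -0.2 kcal/mol, with a median of -0.8 kcal/mol: this step lies over the upper end of that span. Take the barrier at B3LYP/def2-SVP of a next step computed alike and add the median of its class; the barrier at B3LYP-D3(BJ)/def2-SVP should lie within 0.7 kcal/mol of that: in the class itself that held for eight of ten or more of the steps. Taken as it is, this step's barrier at B3LYP/def2-SVP misses the one at B3LYP-D3(BJ)/def2-SVP by 0.5 kcal/mol; with the median added the sum reads 44.2 kcal/mol and misses by 1.3 kcal/mol: outside the allowance; for this one step adding the median widens the miss. The 62 steps counted include this step. On the same geometries the more reliable ωB97M-V/def2-TZVP gives this step a barrier of 53.6 kcal/mol.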